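`C[SiH:6](C)[CH2:7]/[CH:1]=[CH:4]/c1cccc([N+](=O)[O-])c1`

On the left, a dimethylsilyl group sits on the methylene carbon C7, C7 is joined to the alkene carbon C1, and C1 is double-bonded to C4, which carries a benzene ring with a nitro group in the meta position: `C[SiH:6](C)[CH2:7]/[CH:1]=[CH:4]/c1cccc([N+](=O)[O-])c1>>C[SiH:6](C)[C@H:4](c1cccc([N+](=O)[O-])c1)[CH:1]=[CH2:7]`. As drawn, from left to right, this step is a 1,3-silyl shift of an allylsilane.

Take the reactant piece by piece, as it is drawn. The silicon atom is Si6, and besides C7 it carries two methyl groups and one hydrogen. These three stay on Si6 from left to right. C1 carries one hydrogen and stands in the middle of a three-carbon chain that runs C7, C1, C4. C4 carries one hydrogen and the nitro-substituted ring. The alkene is drawn trans, with C7 and that ring on opposite sides of C1-C4. The ring and its nitro group are drawn the same on both sides of the arrow, and none of their bonds is among those that change.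

Now the bookkeeping across the arrow. One bond forms and one breaks: Si6-C4 forms and Si6-C7 breaks. The two carbon-carbon bonds of the chain trade places in the drawing: C7-C1 rises to a double bond, and C1-C4 drops to a single bond.

What is new in the product is a terminal alkene, with C7 as its methylene end, and a silicon-carbon bond at the benzylic carbon. C4 now bears four different groups, namely Si6, the ring, C1 and its hydrogen, and it is drawn as a stereocentre with one configuration.

The geometries come from B3LYP-D3(BJ)/def2-SVP; the barriers, electronic energies in the gas phase, count from the reactant at its lowest located minimum. 46.9 kcal/mol at B3LYP-D3(BJ)/def2-SVP, 45.9 kcal/mol at B3LYP-D3(BJ)/def2-TZVP: this step's barrier moves by -1.0 kcal/mol between the two. That move has a median of -1.3 kcal/mol in its class (34 steps computed alike) and runs from -1.6 kcal/mol to -1.1 kcal/mol in eight of ten: this step lies over the upper end of that span. Add the class's median to a barrier at B3LYP-D3(BJ)/def2-SVP: in eight of ten or more of these steps the sum lay within 0.3 kcal/mol of the barrier at B3LYP-D3(BJ)/def2-TZVP; on a next step of the class allow for as much. Held against this step: the sum, 45.6 kcal/mol, lies 0.3 kcal/mol from the barrier at B3LYP-D3(BJ)/def2-TZVP, 45.9 kcal/mol: inside the allowance.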